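What sits on the reacting atoms? The reaction as drawn is `COC[C@H:5]([CH:9]=[CH2:8])[O:6][C:4]#[N:3]>>COC/[CH:5]=[CH:9]\[CH2:8][N:3]=[C:4]=[O:6]`. C5 carries one hydrogen, the methoxymethyl group, the oxygen O6 and the vinyl carbon C9, and it is a stereocentre. C9 bears one hydrogen and is doubly bonded to the terminal methylene carbon C8. O6 joins C5 to C4, and C4 is triply bonded to the terminal nitrogen N3. The reactant is thus an allylic cyanate, with the cyano group on oxygen and the vinyl group on the carbon next to that oxygen.

Which connections must change? The nitrogen at one end of the reacting chain has to bond to the methylene carbon at the other end, and the carbon-oxygen bond in the middle of that chain has to break. N3-C8 forms and O6-C5 breaks. No bond of the methoxymethyl group is touched, and that group stays on C5 throughout.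

What does the product look like? It is `COC/[CH:5]=[CH:9]\[CH2:8][N:3]=[C:4]=[O:6]`, an isocyanate on an allylic methylene. C8 now carries N3, and C4 keeps both of its neighbours, N3 and O6, with O6 as the terminal atom. C5 is a stereocentre in the reactant and an alkene carbon in the product. The new double bond is drawn cis, with the methoxymethyl group and C8 on the same side of it.

How are the atoms linked on the way across? All of these changes belong to one reaction step, with one saddle point between the two minima. At that saddle point the reacting atoms form a ring of six atoms, running N3, C4, O6, C5, C9, C8 and back to N3.

How high is this saddle point?

No structure was relaxed in a solvent: each number there rests on single points at the gas-phase geometries and is set against the gas phase; energies are electronic, at B3LYP-D3(BJ)/def2-SVP, the barrier counted from the minimum at the reactant end of the path; 0.5 kcal/mol or less counts as about the same. The calculation finds a barrier of 14.9 kcal/mol in the gas phase.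

Acetonitrile lowers the barrier by 1.5 kcal/mol in the conductor-like model and lowers it by 2.4 kcal/mol in SMD. Toluene lowers the barrier by 0.8 kcal/mol in the conductor-like model and lowers it by 1.4 kcal/mol in SMD. Acetonitrile leaves the barrier 0.7 kcal/mol below where toluene leaves it, both in the conductor-like model.

What of the six ring atoms at the saddle point? By charge is meant the IAO charge. The labelled atoms are N3 and C4 of the cyano group, the oxygen O6, the carbon C5 that bears the methoxymethyl group, and C9 and C8 of the vinyl group; at them N3-C8 forms, O6-C5 breaks, C4-O6 and C5-C9 each rise to a double bond, N3-C4 goes from triple to double, and C9-C8 drops to a single bond. At the transition state the labelled atoms bear about as much charge, signs aside, as at the reactant end of the path. Of every 100 steps computed alike whose labelled atoms bear about as much charge, signs aside, at the transition state, acetonitrile in the conductor-like model lowers the barrier in 51, leaves it about the same in 33 and raises it in 16: this step is one of the 51 with the lower barrier; in SMD acetonitrile lowers this step's barrier.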